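`COC(=O)C[N+:5]([BH-:7](C)C)=[CH2:2]`

Three groups sit on N5 in the reaction `COC(=O)C[N+:5]([BH-:7](C)C)=[CH2:2]>>COC(=O)C[N:5]([B:7](C)C)[CH3:2]`: the methylene end C2, joined to it by a double bond; the boron atom B7; and a methylene linker that bears a methyl ester group. B7 carries two methyl groups and the hydrogen H7. The step drawn here, read from left to right, is a hydride shift from boron to carbon in the Lewis adduct of a borane and an imine. The step starts from the Lewis adduct of the borane and the imine, and the B-N bond stays; the saddle point and the path are computed here for that adduct alone, in the gas phase. The reactant, `[CH2:2]=[N+:5](CC(=O)OC)[BH-:7](C)C`, is one molecule with two formal charges: a positive charge on N5 and a negative charge on B7. C2 is bonded to N5 and to two hydrogens of its own. The product, `COC(=O)C[N:5]([CH3:2])[B:7](C)C`, holds no formal charge. On the product side, H7-C2 is the new bond, and C2, with three hydrogens, is a methyl group on N5. B7-H7 is gone, and B7 has three substituents: its two methyl groups and N5. C2-N5 drops to a single bond. N5 in the product has three single bonds: to the new methyl group, to B7 and to the methylene linker. The two levels differ in how the energy is computed, not in the structures: the geometries are those of B3LYP-D3(BJ)/def2-SVP; all energies are electronic energies in the gas phase; each reaction energy is taken between the reactant and the product, each at its lowest located minimum. This step's reaction energy reads -37.0 kcal/mol at B3LYP-D3(BJ)/def2-SVP and -35.7 kcal/mol at B3LYP-D3(BJ)/def2-TZVP: a shift of +1.3 kcal/mol. Among the 90 steps counted for this class, the median shift is +1.3 kcal/mol and eight of ten fall between +0.9 kcal/mol and +1.6 kcal/mol; this step, one of those counted, lies inside that span. For a further step in this class, the class's rule gives that step's reaction energy at B3LYP-D3(BJ)/def2-TZVP as the one at B3LYP-D3(BJ)/def2-SVP plus 1.3 kcal/mol, allowing 0.4 kcal/mol (how far that span reaches from its median); that margin is on the change of level alone. Worked on this step, -37.0 kcal/mol plus 1.3 kcal/mol makes -35.7 kcal/mol: the value at B3LYP-D3(BJ)/def2-TZVP, to the tenth.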